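In `C[N-:7][N+:8]#[C:3]C(F)(F)F.C[C:9](c1ncco1)=[O:2]>>C[N:7]1[N:8]=[C:3](C(F)(F)F)[O:2][C@@:9]1(C)c1ncco1` the new bonds are C3-O2 and N7-C9, while C3-N8 drops to a double bond and O2-C9 drops to a single bond. The step drawn here, read from left to right, is a 1,3-dipolar cycloaddition of a nitrile imine to a carbonyl group.

The nitrile imine `C[N-:7][N+:8]#[C:3]C(F)(F)F` brings a chain of three reacting atoms: C3, N8 and N7. N7 carries a methyl group and the formal negative charge. N8 carries the formal positive charge, and it is joined to N7 by a single bond and to C3 by a triple bond. C3 carries the trifluoromethyl group. The ketone `C[C:9](=[O:2])c1ncco1` brings its carbonyl group, with O2 double-bonded to C9. C9 carries a methyl group and an oxazole ring, a five-membered ring of three carbons, one nitrogen and one oxygen. That ring is attached through the carbon standing between its nitrogen and its oxygen. None of its atoms carries a label, and the bonds of the methyl groups and the trifluoromethyl group stay as drawn.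

The two ends of the chain meet the two ends of the carbonyl group: the carbonyl oxygen O2 bonds to C3, and the carbonyl carbon C9 bonds to N7. The product holds a new five-membered ring, in the sequence N7, N8, C3, O2, C9. In it C3 bears the trifluoromethyl group, O2 and a double bond to N8. C9 bears its methyl group, the oxazole ring, O2 and N7, and it is a stereocentre, drawn in one configuration. N7 bears its methyl group, N8 and C9, and the product carries formal charges on neither nitrogen.

Both barriers count from the separated molecules, at B3LYP-D3(BJ)/def2-SVP in the gas phase, with geometries and harmonic frequencies of that level; in this class two molecules meet at the saddle point. Zero-point energy is what a molecule's vibrations keep at absolute zero; a barrier takes in its change from starting point to saddle point. A correction of +0.6 kcal/mol leads from 3.5 kcal/mol in electronic energy to 4.1 kcal/mol with zero-point energy. In the 39 reactions counted for this class the median correction is +1.4 kcal/mol, four in five from +0.8 kcal/mol to +1.9 kcal/mol. For a further reaction of the class: its electronic barrier plus 1.4 kcal/mol, margin 0.6 kcal/mol: enough in at least four of five counted reactions. Here: 3.5 kcal/mol plus 1.4 kcal/mol makes 4.9 kcal/mol, against 4.1 kcal/mol computed: 0.8 kcal/mol apart, outside the margin.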